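I have two bonds to make in `COC(=O)[C:2](S(C)(=O)=O)=[N+:1]=[N-:7].c1coc([C:4]#[CH:3])c1>>COC(=O)[C@@:2]1(S(C)(=O)=O)[N:1]=[N:7][CH:3]=[C:4]1c1ccco1`: C2-C4 and N7-C3. Nothing breaks outright. C2-N1 drops to a single bond. C4-C3 is a triple bond on the left and a double bond on the right. N1-N7 is drawn double on both sides.

Now the atoms. C2 carries the ester group, the methylsulfonyl group and N1. N1 bears the formal plus charge, and N7, at the end of the chain, bears the formal minus charge. C4 carries the furan ring. C3 carries one hydrogen. So C2 has to reach C4, and N7 has to reach C3. That closes a ring of five atoms: C2, N1, N7, C3, C4. I check the ring by walking it: C2 to N1, N1 to N7, N7 to C3, C3 to C4, C4 back to C2. The ester group and the methylsulfonyl group stay on C2 in the product. The furan ring stays on C4. C3 keeps its hydrogen.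

The step drawn here, read from left to right, is a 1,3-dipolar cycloaddition of a diazo compound to an alkyne.

Before I walk the path I fix my terms. Barriers are counted from the complex of the two partners; unless something else is named they are given in electronic energy, in the gas phase, at B3LYP-D3(BJ)/def2-SVP. By bond order is meant the Wiberg bond order in the IAO basis, by charge the IAO charge.

I keep my eye on two pairs, C2 with C4 and N7 with C3. 3% into the stretch of the path in which the bonds change, the electronic energy at B3LYP-D3(BJ)/def2-SVP in the gas phase stands at 14.9 kcal/mol above the complex of the two partners; C2-C4 is 2.66 Å long (bond order 0.06), N7-C3 is 2.42 Å long (0.08).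

Now the bonds. Do C2-C4 and N7-C3 change together or one after the other? C2-C4 reaches half of its change at 52% of the stretch of the path in which the bonds change, and N7-C3 reaches half of its change at 47% of that stretch.

I also need the shape of the whole thing. How many stages does the path have? The path has a single stage.

Next I need the saddle point. Where does the transition state lie? The transition state comes at 33% of the stretch of the path in which the bonds change. Judged by how far the bond changes have come, the transition state is early.

How high is the climb? In the calculation the saddle point carries a barrier of 23.8 kcal/mol in electronic energy above the complex of the two partners at B3LYP-D3(BJ)/def2-SVP in the gas phase. Right beside it the calculation places a barrier of 28.3 kcal/mol in electronic energy above the complex of the two partners at ωB97M-V/def2-TZVP//B3LYP-D3(BJ)/def2-SVP in the gas phase.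

I go to that saddle point and read C2-C4 and N7-C3 there. 33% into the stretch of the path in which the bonds change, the electronic energy at B3LYP-D3(BJ)/def2-SVP in the gas phase stands at 23.8 kcal/mol above the complex of the two partners; C2-C4 is 2.36 Å long (bond order 0.26), N7-C3 is 2.07 Å long (0.37).

The point at 33% of that stretch is not the path's end: its energy stands 66.6 kcal/mol above the minimum at the product end of the path. The step comes with a reaction energy of -42.8 kcal/mol in electronic energy between the minima at the two ends of the path at B3LYP-D3(BJ)/def2-SVP in the gas phase.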